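Which bonds have to be made and broken here, between which named atoms, in `CC[C@:9](CC(=O)C(F)(F)F)([CH2:3]C)[Se@:6](C)=[O:7]>>CC/[C:9](CC(=O)C(F)(F)F)=[CH:3]/C.C[Se:6][OH:7]`?

As drawn, from left to right, this step is a selenoxide syn elimination.

H3-O7 has to form, while H3-C3 and C9-Se6 have to break. C3-C9 rises to a double bond, and Se6-O7 drops to a single bond. Take the reactant atom by atom. C9 carries Se6, C3, an ethyl group and a methylene group, and that methylene leads on to a ketone carbonyl bearing a trifluoromethyl group. C3 is itself a methylene carbon: it is bonded to C9, to a methyl group, to H3 and to one further hydrogen. Se6 is bonded to C9, to O7 and to a methyl group, and O7 has no other partner. The hydrogen that O7 takes up comes from C3 in the same molecule, and one reactant gives two products. The alkene product is `C/[CH:3]=[C:9](/CC)CC(=O)C(F)(F)F`, a trifluoromethyl ketone. The selenium product, `C[Se:6][OH:7]`, has Se6 bonded to a methyl group and to O7, with the former H3 on O7. At the saddle point the reacting atoms form a ring of five atoms: H3, C3, C9, Se6 and O7.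

A barrier is counted from the reactant at its lowest located minimum; no structure was relaxed in a solvent model: each such model acts on the gas-phase geometries as they are; barriers are told in electronic energy, at B3LYP-D3(BJ)/def2-SVP. From the gas phase to a conductor-like polarizable continuum model of toluene this step's barrier goes from 15.9 kcal/mol to 17.1 kcal/mol; the shift with the change of medium is +1.2 kcal/mol. Taking the 134 counted steps of the class together, the same change of medium shifts the barrier by +1.1 kcal/mol in the median, and by +0.4 kcal/mol to +1.5 kcal/mol in eight of ten; this step is one of the counted; it lies within that span. Turning to a further step of this class, its barrier in the gas phase plus 1.1 kcal/mol stands for the one in the conductor-like model of toluene, in most cases within 0.7 kcal/mol, the farthest that the span runs from its median; the margin tells how well the one medium's barrier can stand in for the other's, nothing on the continuum model's accuracy; at 0.7 kcal/mol the margin is over half of the median's 1.1 kcal/mol: the rule says which way the barrier shifts rather than how far. On the present step 15.9 kcal/mol plus 1.1 kcal/mol comes out at 17.0 kcal/mol; the barrier computed in the conductor-like model of toluene is 17.1 kcal/mol, and that leaves 0.1 kcal/mol, inside the margin; without the 1.1 kcal/mol of the rule the gap is 1.2 kcal/mol.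

How often such an estimate holds was counted on some computed cases of the class; for further cases it may hold less often.

With the geometries unchanged, a better level, ωB97M-V/def2-TZVP, gives this step a gas-phase barrier of 23.3 kcal/mol.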